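The groups on the reacting atoms are what I read off `[F:6][C:2][F:1].CC(C)(c1ccc([N+](=O)[O-])cc1)[C:3]#[CH:9]>>CC(C)(c1ccc([N+](=O)[O-])cc1)[C:3]1=[CH:9][C@@:2]1([F:6])[F:1]` to begin with. As drawn, from left to right, this step is an addition of a singlet carbene to an alkyne (a cyclopropene forms). C2 is the carbon of the small partner, and as drawn it has just two bonds, one to F6 and one to F1. The other partner is a terminal alkyne. C9 is its open end and carries a hydrogen atom, while C3 is its inner carbon. C3 is attached to a carbon that bears two methyl groups and a benzene ring, and that ring has a nitro group at the position opposite its point of attachment. The nitro group is the one place in either partner with formal charges drawn, plus on nitrogen and minus on one oxygen. The methyl groups stand one carbon away from C3, and the benzene ring is attached to that same carbon. Two bonds form in this step, and both start from C2: C2-C9 forms at the end carrying the hydrogen, and C2-C3 forms at the end carrying the side chain. C9-C3 is drawn as a triple bond in the alkyne and as a double bond in the product. C2 has four bonds in the product, where C2, C3 and C9 make up a three-membered ring. Barriers are heights above the separated molecules; nothing was optimised in a solvent model: the gas-phase geometries are kept, and the energy in such a model is computed on them as they are; one level serves throughout, B3LYP-D3(BJ)/def2-SVP, and the energies are electronic. The barrier of this step is 4.1 kcal/mol in the gas phase, 5.1 kcal/mol in a conductor-like polarizable continuum model of acetonitrile; the shift with the change of medium is +1.0 kcal/mol. In the class as counted, 101 steps, the median shift of the barrier is +1.3 kcal/mol; eight of ten lie between +0.9 kcal/mol and +1.7 kcal/mol; this step belongs to those counted and lies within that span. If a further step of this class is in question, add 1.3 kcal/mol to the value in the gas phase, and the result estimates that step's barrier in the conductor-like model of acetonitrile; the margin that goes with the estimate is 0.4 kcal/mol, the span's greatest distance from the median; the margin takes up the spread of the shift: how near a continuum model comes to a real solvent is another matter. Carried out on this step, the rule gives 4.1 kcal/mol plus 1.3 kcal/mol, that is 5.4 kcal/mol, and the calculation in the conductor-like model of acetonitrile has 5.1 kcal/mol, and that leaves 0.3 kcal/mol, inside the margin; the barrier in the gas phase, left as it is, lies 1.0 kcal/mol from the value computed in the conductor-like model of acetonitrile. With the geometries unchanged, a better level, ωB97M-V/def2-TZVP, gives this step a gas-phase barrier of 11.4 kcal/mol.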